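The question is how high the barrier of the step `C(CC#CCO)CC#CCCCC#CCCCC/C=C\[C:9]#[CH:7].c1c(C[N:8]=[N+:6]=[N-:3])ccc(c1)F>>c1(F)ccc(C[n:8]2[n:6][n:3][c:9](/C=C\CCCCC#CCCCC#CCCCC#CCO)[cH:7]2)cc1` stands and how long C7-N8 and C9-N3 are at its transition state.

The forecaster's first thought was that the barrier would be paid for mainly by bending the nearly linear azide and the alkyne and by disrupting the delocalised pi system of the azide. As drawn, the step is a cycloaddition of an azide to a terminal alkyne that gives the 1,4-triazole. The forecaster had the structures, the changing bonds, the method and what was asked, and no number.

In the reactants C7 is the terminal alkyne carbon and C9 the internal one, which carries the alkenyl chain. N8 is the azide nitrogen on the benzylic methylene group, and N3 is the terminal azide nitrogen. Two bonds form between the reactants and the product, C7-N8 and C9-N3. The product holds a five-membered triazole ring. The rest of the chain, with its further triple bonds and its hydroxyl group, is drawn unchanged on both sides.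

The forecaster reasoned that the alkenyl group would conjugate with the alkyne and narrow its frontier orbital gap, and that it could stabilise developing character at C9. The barrier should therefore fall slightly. The fluorobenzyl group was expected to have little electronic effect since its methylene group should insulate it. The forecaster assumed that there would be no extra penalty in the gas phase, and that the separated partners would gain only modest attraction at the transition state.

For the geometry, the forecaster pictured two unequal forming bonds. It reasoned that the bond at the terminal nitrogen N3 would be the shorter one since that atom should carry the larger orbital coefficient. The substituted nitrogen N8 was expected to form the longer contact. The vinyl group at C9 should narrow the difference between the two lengths, but it should not reverse that difference.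

Now the calculation. The origin of both energies and geometries is a neural network potential, OrbMol v2. The potential mimics ωB97M-V/def2-TZVPD. A small network trained on like steps at the potential's target DFT level corrected geometries and energies alike. Gas-phase electronic energy is meant, counted from the separate molecules.

For the step as drawn, the computation finds a 16.4 kcal/mol barrier. The blind guess of 18.0 kcal/mol for the barrier lies 1.6 kcal/mol over the calculated value. The overall step has a reaction energy of -80.2 kcal/mol between the separate, relaxed molecules of the two sides. A single starting conformer underlies the barrier.

The new ring of the product has C7-N8 of length 1.34 Å at the path's end and C9-N3 at 1.36 Å at the path's end.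

The saddle point comes next. The charges and the Wiberg bond orders stem from GFN2-xTB. The two new bonds appear as C7-N8 with a bond order of 0.27 at the transition state and C9-N3 with a bond order of 0.24. The bonds of the alkyne and the azide appear as C7-C9 with a bond order of 2.52, N8-N6 with a bond order of 1.44 and N6-N3 with a bond order of 2.11. The substrate has given up electron density at the transition state, and the fluorobenzyl azide has taken up electron density at the transition state.

That leaves the geometry of the saddle point, where the optimised structure has C7-N8 at 2.11 Å at the saddle point. The guess of 2.18 Å for C7-N8 is 0.07 Å longer than the calculated value. C9-N3 at the saddle point, 2.19 Å, is longer than C7-N8, 2.11 Å. The guess that C9-N3 would be the shorter forming bond did not hold. The blind guess of 2.05 Å for C9-N3 at the transition state is 0.14 Å shorter than the calculated value.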